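Which bonds have to be made and broken in `C[C:5]#[N+:10][CH-:4]/[CH:6]=[C:7](/CC#N)[CH3:1]>>C/[CH:5]=[N:10]/[CH:4]=[CH:6]\[C:7](CC#N)=[CH2:1]`? H1-C5 forms and H1-C1 breaks. The step drawn here, read from left to right, is a [1,6] shift of hydrogen from a methyl group, cis to the dipole on the far carbon of the vinyl group, to the nitrile carbon of a C-vinyl nitrile ylide, giving a 2-azatriene.

What do you have in the reactant? Start at C5: it carries a methyl group and is joined to N10 by a triple bond. N10 bears the formal positive charge, and C4, a carbon with one hydrogen, bears the formal negative charge. From C4 the chain runs on to C6, a carbon with one hydrogen too, and C6 is doubly bonded to C7. What sits on C7? Two carbon groups: the methyl group C1, which holds H1, and a cyanomethyl group. And what is new in the product? It carries no formal charges. C5 now bears its methyl group and the former H1, with a double bond to N10. C6-C4 rises to a double bond, C7-C6 drops to a single bond, and C1-C7 rises to a double bond, which leaves C1 a methylene end.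

Gas phase, electronic energies, barriers from the reactant at its lowest located minimum; the geometries come from B3LYP-D3(BJ)/def2-SVP. From B3LYP-D3(BJ)/def2-SVP to B3LYP-D3(BJ)/def2-TZVP this step's barrier goes from 12.6 kcal/mol to 14.1 kcal/mol: by +1.5 kcal/mol. For that change the class's median is +1.4 kcal/mol over 166 steps computed alike; eight of ten lie between +1.1 kcal/mol and +1.7 kcal/mol; this step lies inside that span. For a next step computed alike expect the barrier at B3LYP-D3(BJ)/def2-TZVP within 0.3 kcal/mol of its barrier at B3LYP-D3(BJ)/def2-SVP plus the class's median: no fewer than eight of ten counted steps lay within the allowance. The bare distance between this step's two barriers is 1.5 kcal/mol; counting the median in, the sum is 14.0 kcal/mol, the distance 0.1 kcal/mol: within the allowance. None of the 166 steps counted is this step.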